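How high is the barrier of this step, `FC(F)(F)c1c2sc(Br)c(c2sc1[C:1](=O)[O-:9])Br.C[CH2:5][Br:7]>>O=[C:1]([O:9][CH2:5]C)c1c(c2c(c(c(Br)s2)Br)s1)C(F)(F)F.[Br-:7]`, and what exactly does "the barrier" mean?

Let us take it slowly, from the structures. O9-C5 has to form, and C5-Br7 has to break. O9 is an oxygen of the carboxylate group on C1, and it bears the negative charge of the substrate. C5 is the methylene carbon of the bromoethane, with Br7 bonded to it. In the product, O9 links C1 to the ethyl group as an ester, and Br7 stands alone as bromide. The change drawn is a displacement of halide from an alkyl halide by a carboxylate.

So what is open? How high does the saddle point between these two sides lie? Which kind of energy is being quoted, and from which zero?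

Behind both geometries and energies stands the neural network potential OrbMol v2. Throughout, barriers count from the separate molecules, in gas-phase electronic energy, where nothing else is named. On those terms, this step has a barrier of 6.5 kcal/mol, in electronic energy, above the separated molecules. The path was traced from one initial conformer.

Now keep the same saddle point and change the kind of energy. In the treatment of low modes after Grimme, each vibration's entropy lies between that of a harmonic oscillator and that of a free rotor, the softer the vibration the closer to the rotor, while zero-point energy and enthalpy stay harmonic. The barrier measured from the isolated molecules grows by 13.0 kcal/mol as free energy (low modes after Grimme, 298 K, 1 atm) replaces electronic energy. The step now shows a barrier of 19.5 kcal/mol, in free energy, above the separated molecules.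

Here is the last question: where does the count begin? The two partners can be taken apart, as so far, or held together as a pair. Taken as a pair, they give a barrier of 18.0 kcal/mol, in electronic energy, above the complex of both partners. From the complex of the two partners the electronic barrier is 11.5 kcal/mol higher than from the separated molecules. Free energy gives a barrier of 19.3 kcal/mol, in free energy, above the complex of both partners. The potential stands in for ωB97M-V in def2-TZVPD.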